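Before any number, what can be read off the drawings? The diene `C/[CH:8]=[CH:5]\[CH:4]=[CH2:7]` has a methyl group on C8, and its other end, C7, is a bare methylene. The imine `C/[N:6]=[CH:9]/c1ccncc1` has a methyl group on N6 and a pyridine ring on C9. Two new bonds must join these molecules, and the open question is which end meets which. In the meta paths C7-C9 and C8-N6 form, as drawn in `C/[CH:8]=[CH:5]\[CH:4]=[CH2:7].C/[N:6]=[CH:9]/c1ccncc1>>C[C@@H:8]1[CH:5]=[CH:4][CH2:7][C@H:9](c2ccncc2)[N:6]1C`. In the ortho paths C8-C9 and C7-N6 form, as drawn in `C/[CH:8]=[CH:5]\[CH:4]=[CH2:7].C/[N:6]=[CH:9]/c1ccncc1>>C[C@H:8]1[CH:5]=[CH:4][CH2:7][N:6](C)[C@H:9]1c1ccncc1`. On every path C4-C5 rises to a double bond and C4-C7, C5-C8 and C9-N6 drop to single bonds. Each pairing comes in an exo and an endo form. That gives four paths: exo meta, exo ortho, endo ortho and endo meta. At each transition state the reacting atoms form a ring of six atoms.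

What could be said from the structures alone? The forecaster reasoned that C9 would be the electron-poor end of the imine. It reasoned that the methyl group on C8 would enlarge the donating coefficient at C7. The forecaster judged that matching these two ends should place both meta paths below both ortho paths. The forecaster argued that a pyridine ring on the endo meta path would stay clear of the methyl group on C8 and would add attraction, so endo meta should lie below exo meta. The forecaster expected that an endo pyridine ring beside that methyl group would be the worst case, so endo ortho should have the highest barrier of the four and exo ortho should lie below it.

The level is ωB97M-V/def2-TZVP//B3LYP-D3(BJ)/def2-SVP in the gas phase, the energies are given in electronic energy and a barrier is counted from the separated molecules, unless something else is named. As for the four barriers, the blind forecast that the barriers would rise in the order the endo meta path, the exo meta path, the exo ortho path and the endo ortho path does not hold: in rising order of the barrier in electronic energy above the separated molecules at ωB97M-V/def2-TZVP//B3LYP-D3(BJ)/def2-SVP in the gas phase: the exo meta path, 28.4 kcal/mol, and the exo ortho path, 28.7 kcal/mol, about the same; the endo ortho path, 32.5 kcal/mol, and the endo meta path, 32.8 kcal/mol, about the same.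

Can the two exo paths be told apart? The barrier in electronic energy above the separated molecules at ωB97M-V/def2-TZVP//B3LYP-D3(BJ)/def2-SVP in the gas phase of the exo meta path and that of the exo ortho path lie 0.3 kcal/mol apart, which counts as about the same. The exo meta path and the exo ortho path lie too close to name a winner. How far apart stand the exo meta and endo meta paths? The barrier in electronic energy above the separated molecules at ωB97M-V/def2-TZVP//B3LYP-D3(BJ)/def2-SVP in the gas phase of the exo meta path lies 4.4 kcal/mol below that of the endo meta path. And the exo meta and endo ortho paths? The barrier in electronic energy above the separated molecules at ωB97M-V/def2-TZVP//B3LYP-D3(BJ)/def2-SVP in the gas phase of the endo ortho path lies 4.1 kcal/mol above that of the exo meta path.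

What do the transition states themselves show? By bond order is meant the Wiberg bond order in the IAO basis, by charge the IAO charge, at B3LYP-D3(BJ)/def2-SVP. How far have the new bonds come? The two forming bonds have made 39% of their change in bond order on average at the transition state of the exo meta path, and the transition state of the exo meta path is early. Do the two bonds keep pace there? C8-N6 is further along than C7-C9 at the transition state of the exo meta path. The same two questions go to the exo ortho path. The two forming bonds have made 36% of their change in bond order on average at the transition state of the exo ortho path, and the transition state of the exo ortho path is early. On its two bonds, C7-N6 is further along than C8-C9 at the transition state of the exo ortho path. The endo ortho path comes next. The two forming bonds have made 39% of their change in bond order on average at the transition state of the endo ortho path, and the transition state of the endo ortho path is early. And its two bonds? C7-N6 is further along than C8-C9 at the transition state of the endo ortho path. The endo meta path remains. The two forming bonds have made 40% of their change in bond order on average at the transition state of the endo meta path, and the transition state of the endo meta path is central. How even is the bond making across the four? In rising order of the synchronicity at the transition state: the exo ortho path, 0.41; the endo ortho path, 0.57; the exo meta path, 0.66; the endo meta path, 0.84.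

What of the charges at the transition states? In rising order of the charge on N6 at the transition state: the endo meta path, -0.26 e; the endo ortho path, -0.21 e, and the exo meta path, -0.21 e, about the same; the exo ortho path, -0.17 e. The exo paths show a charge of -0.03 e on C9 at the transition state of the exo meta path and a charge of -0.05 e on C9 at the transition state of the exo ortho path. The endo paths show a charge of -0.01 e on C9 at the transition state of the endo ortho path and a charge of 0.01 e on C9 at the transition state of the endo meta path. Does the charge on C9 go along with the barrier here? Among the four paths, in every pair that differs in both, the lower barrier in electronic energy above the separated molecules at ωB97M-V/def2-TZVP//B3LYP-D3(BJ)/def2-SVP in the gas phase goes with the more negative charge on C9 at the transition state; in one further pair the barrier differs though that charge does not. And the charge on N6? Among the four paths, in every pair that differs in both, the lower barrier in electronic energy above the separated molecules at ωB97M-V/def2-TZVP//B3LYP-D3(BJ)/def2-SVP in the gas phase goes with the less negative charge on N6 at the transition state; in one further pair the barrier differs though that charge does not.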